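`C[C:2]#[N+:4][O-:5].COC[C:9]#[CH:3]`

Okay, structures first. One partner never changes: the nitrile oxide `C[C:2]#[N+:4][O-:5]`. C2 carries a methyl group and a triple bond to N4. N4 bears the positive charge and O5 the negative one. The other partner is always a terminal alkyne. C3 is its end carbon, with a hydrogen on it, and C9 carries the group that varies. That group stands right on a reacting atom in every member. I write the methoxymethyl case in full: `C[C:2]#[N+:4][O-:5].COC[C:9]#[CH:3]>>COC[c:9]1[c:2](C)[n:4][o:5][cH:3]1`. Two bonds form, C2-C9 and O5-C3, and I take those two for all four members. The reacting atoms make a ring of five atoms at the transition state. That ring holds C2, N4, O5, C3 and C9, and the varied group ends up on C9, beside the methyl-bearing C2.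

Now what differs. In `[CH:3]#[C:9]COC` a methylene stands between C9 and the ether oxygen. In `[CH:3]#[C:9]OCC` the ethoxy oxygen is bonded directly to C9. In `[CH:3]#[C:9]C1CC1` a carbon of the three-membered ring is bonded to C9. In `[CH:3]#[C:9]B(OC)OC` boron is bonded to C9, and two methoxy groups sit on that boron. I sort them by the atom on C9. Carbon for the methoxymethyl and cyclopropyl members, oxygen for the ethoxy member, boron for the dimethoxyboryl member. Three kinds of atom, one position.

From the structures alone, what should the order of barriers be? The forecaster reasoned that C2 was the electrophilic end of the nitrile oxide and O5 its nucleophilic end. It reasoned that this orientation would be favoured when the group left C9 electron-poor and C3 a good acceptor of the oxygen. The forecaster expected that the empty orbital on boron would lower the alkyne's unoccupied orbital and make C3 the natural site for O5. It expected that the dimethoxyboryl member would therefore have the lowest barrier. The forecaster judged that the methoxymethyl group would leave the alkyne nearly unpolarized, and that this member would come next. The forecaster judged that the cyclopropyl group would donate modestly through its bent bonds, and that this member would lie somewhat above the methoxymethyl member. The forecaster reasoned that the ethoxy group would be a strong donor directly on C9 and would make C3 strongly nucleophilic. It expected that O5 meeting that carbon would be a mismatched pairing, and that this member would have the highest barrier.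

I want heights now. Here the level is ωB97M-V/def2-TZVP//B3LYP-D3(BJ)/def2-SVP in the gas phase, energies are told in electronic energy and a barrier is measured from the separated molecules, save where something else is named.

The blind forecast that the barriers would rise in the order the dimethoxyboryl member, the methoxymethyl member, the cyclopropyl member and the ethoxy member holds as far as the calculation tells them apart: in rising order of the barrier in electronic energy above the separated molecules at ωB97M-V/def2-TZVP//B3LYP-D3(BJ)/def2-SVP in the gas phase: the dimethoxyboryl member, 11.9 kcal/mol; the methoxymethyl member, 14.0 kcal/mol; the ethoxy member, 15.9 kcal/mol, and the cyclopropyl member, 16.8 kcal/mol, about the same.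

I note a range of 4.9 kcal/mol between the lowest and the highest value of the barrier in electronic energy above the separated molecules at ωB97M-V/def2-TZVP//B3LYP-D3(BJ)/def2-SVP in the gas phase in the series.

Now the reaction energies. In rising order of the reaction energy in electronic energy between the separate, relaxed molecules of the two sides at ωB97M-V/def2-TZVP//B3LYP-D3(BJ)/def2-SVP in the gas phase: the ethoxy member, -87.0 kcal/mol; the methoxymethyl member, -84.4 kcal/mol; the cyclopropyl member, -82.0 kcal/mol; the dimethoxyboryl member, -80.8 kcal/mol. Does the reaction energy go along with the barrier here?

Among the four members, in four of the five pairs that differ in both, the lower barrier in electronic energy above the separated molecules at ωB97M-V/def2-TZVP//B3LYP-D3(BJ)/def2-SVP in the gas phase goes with the higher reaction energy between the separate, relaxed molecules of the two sides, in the other one with the lower.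

On to the transition state itself. Charges are IAO charges and bond orders are Wiberg bond orders in the IAO basis, at B3LYP-D3(BJ)/def2-SVP.

Where does the saddle point stand on the path? The transition state is early in all four members. How far have the forming bonds come? The two forming bonds have made 21% of their change in bond order on average at the transition state of the dimethoxyboryl member. I set one other member beside it: the two forming bonds have made 20% of their change in bond order on average at the transition state of the ethoxy member.

I check the carbon side in those two members and write down C2-C9 measuring 2.26 Å at the transition state of the dimethoxyboryl member, then C2-C9 measuring 2.20 Å at the transition state of the ethoxy member. The oxygen side I take for all four. In rising order of the length of O5-C3 at the transition state: the dimethoxyboryl member, 2.19 Å; the methoxymethyl member, 2.27 Å, and the cyclopropyl member, 2.30 Å, about the same; the ethoxy member, 2.36 Å. How evenly do the two bonds change? In rising order of the synchronicity at the transition state: the ethoxy member, 0.90, and the cyclopropyl member, 0.92, and the methoxymethyl member, 0.92, about the same; the dimethoxyboryl member, 0.99.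

Now the charges on the two alkyne carbons, one atom at a time. I start with C9. In rising order of the charge on C9 at the transition state: the dimethoxyboryl member, -0.20 e; the methoxymethyl member, -0.10 e; the cyclopropyl member, -0.07 e; the ethoxy member, 0.11 e. Does the charge on C9 go along with the barrier here?

Among the four members, in every pair that differs in both, the lower barrier in electronic energy above the separated molecules at ωB97M-V/def2-TZVP//B3LYP-D3(BJ)/def2-SVP in the gas phase goes with the more negative charge on C9 at the transition state.

Then the terminal carbon. In rising order of the charge on C3 at the transition state: the ethoxy member, -0.29 e; the cyclopropyl member, -0.19 e, and the methoxymethyl member, -0.17 e, about the same; the dimethoxyboryl member, -0.14 e. Does the charge on C3 go along with the barrier here?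

Among the four members, in every pair that differs in both, the lower barrier in electronic energy above the separated molecules at ωB97M-V/def2-TZVP//B3LYP-D3(BJ)/def2-SVP in the gas phase goes with the less negative charge on C3 at the transition state; in one further pair the barrier differs though that charge does not.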